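How do the bonds change in `CC[n:6]1[n:8][c:9](C2CCC2)[o:5][c:1]1=O>>CC[N-:6][N+:8]#[C:9]C1CCC1.O=[C:1]=[O:5]`, and what should I allow for when its barrier comes from two kinds of calculation?

Two bonds have to break, C9-O5 and N6-C1. As drawn, from left to right, this step is a loss of carbon dioxide from a 1,3,4-oxadiazol-2(3H)-one to a nitrile imine. Look at the reactant, `CC[n:6]1[n:8][c:9](C2CCC2)[o:5][c:1]1=O`, a five-membered ring of C1, O5, C9, N8 and N6. C1 is the ring's carbonyl carbon, joined to O5 and N6 and carrying the exocyclic oxygen. C9 carries a cyclobutyl ring and is drawn double to N8. N6 carries an ethyl group and is joined to N8. No bond forms between atoms that were apart; the ring opens at two places and gives two fragments. One fragment is carbon dioxide, `O=[C:1]=[O:5]`, which holds C1, O5 and the carbonyl oxygen: C1-O5 rises to a double bond. The other is the open chain `CC[N-:6][N+:8]#[C:9]C1CCC1`: C9-N8 rises to a triple bond, N8 now bears a positive formal charge, and N6 bears a negative one. On geometries from B3LYP-D3(BJ)/def2-SVP throughout: electronic energies in the gas phase, with barriers from the reactant at its lowest located minimum. 51.9 kcal/mol at B3LYP-D3(BJ)/def2-SVP, 57.1 kcal/mol at ωB97M-V/def2-TZVP: this step's barrier moves by +5.2 kcal/mol between the two. The class's own record, 111 steps computed alike: a median move of +5.7 kcal/mol, eight of ten from +5.0 kcal/mol to +6.7 kcal/mol: this step lies inside that span. With the median of the class added, the barrier at B3LYP-D3(BJ)/def2-SVP met the one at ωB97M-V/def2-TZVP within 1.0 kcal/mol in eight of ten or more of the counted steps; the same sum and allowance serve for a next step computed alike. By themselves this step's two barriers differ by 5.2 kcal/mol; the sum comes to 57.6 kcal/mol with the median, 0.5 kcal/mol away: within the allowance. The 111 steps counted include this step.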